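Note to self on this amine shift. The forecaster had the structures, the list of bonds that change, the level and the medium; it had no number from the calculation. The step as drawn: `C[NH:3][CH:7](C)[N:6]=[C:2](N)N>>C[NH:3][C:2](N)(N)/[N:6]=[CH:7]\C`. Reading the left side: N3 carries a methyl group and a hydrogen and sits on C7. C7 also bears a methyl group and is joined to N6, and N6 is double-bonded to C2, which carries two amino groups. On the right side, N3 sits on C2, C2 now has four nitrogens as single-bonded neighbours, and N6 is double-bonded to C7. So the methylamino group moves from C7 to C2. N3-C2 forms, C7-N3 breaks, C2-N6 drops to a single bond and C7-N6 rises to a double bond. At the transition state the reacting atoms form a ring of four atoms.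

The forecaster pictured N3 attacking C2 inside the molecule as C7-N3 cleaved. It reasoned that the ring of four atoms would be hard to reach and that the lone pair on N3 would have to aim at C2 while N3 was still partly bonded to C7. The forecaster judged the product to be the poorer side of the step. It expected the conjugated guanidine unit of the reactant to give way to an isolated imine and a carbon bearing three saturated nitrogens. The step should therefore run uphill, and the transition state should look like the product. The forecaster guessed a barrier from this, along with a length for each of the two bonds. It expected N3-C2 to be the shorter of the two and C7-N3 to be already stretched.

Now the calculation. What follows is electronic energy at M06-2X/def2-TZVP on geometries from B3LYP-D3(BJ)/def2-SVP in the gas phase wherever nothing else is named, with each barrier counted from the minimum at the reactant end of the path. The climb comes up for inspection straight away. Keeping the structures of the saddle point and of the minima on both sides as B3LYP-D3(BJ)/def2-SVP gave them, the barrier in electronic energy above the minimum at the reactant end of the path in the gas phase is 70.0 kcal/mol at B3LYP-D3(BJ)/def2-SVP, 68.0 kcal/mol at ωB97M-V/def2-TZVP and 69.9 kcal/mol at M06-2X/def2-TZVP. The blind forecast of 38.0 kcal/mol for the barrier in electronic energy above the minimum at the reactant end of the path at M06-2X/def2-TZVP//B3LYP-D3(BJ)/def2-SVP in the gas phase lies 31.9 kcal/mol under the calculated value. For the step as a whole, the calculation has a 21.6 kcal/mol reaction energy in electronic energy between the minima at the two ends of the path at M06-2X/def2-TZVP//B3LYP-D3(BJ)/def2-SVP in the gas phase.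

On to the geometry. The transition state carries a single imaginary frequency of 549i cm-1, and the path runs in one stage. C7-N3 makes up 94% of the stretching of the two forming and breaking bonds in the imaginary mode, and N3-C2 makes up 6% of the stretching of the two forming and breaking bonds in the imaginary mode. Take the breaking bond: the path opens with a C7-N3 distance of 1.48 Å at the reactant end of the path and reaches a C7-N3 distance of 1.88 Å at the transition state. The forecast of 2.00 Å for C7-N3 is 0.12 Å longer than the calculated value and counts as a hit. The forming side has an N3-C2 distance of 1.46 Å at the product end of the path, set against an N3-C2 distance of 1.64 Å at the transition state. For this new bond, the forecast of 1.85 Å for N3-C2 is 0.21 Å longer than the calculated value.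

How far has each bond come? Bond orders are Wiberg bond orders in the IAO basis and charges are IAO charges, at B3LYP-D3(BJ)/def2-SVP. N3, C2 and C7 are the atoms to track. They start out with -0.40 e on N3 at the reactant end of the path, 0.35 e on C2 and 0.11 e on C7. Then come -0.30 e on N3 at the transition state, 0.42 e on C2 and 0.18 e on C7. For the forming and breaking bonds, the optimised structure has N3-C2 with a bond order of 0.75 and C7-N3 with a bond order of 0.52. For the two bonds to N6 it has C2-N6 with a bond order of 1.09 and C7-N6 with a bond order of 1.36. N3-C2 has covered 77% of the way to its product bond order, while C7-N3 has covered 46% of the way to its product bond order. The two forming and breaking bonds have made 62% of their change in bond order on average, with a synchronicity of 0.75 at the transition state. At the transition state, N3-C2 is further along than C7-N3, and along the path N3-C2 changes before C7-N3. As for where the saddle point sits along the path, the blind forecast that the transition state would be late holds: the saddle point is late.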